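I start with the left side of `CCOC(=O)[C@H:4]1[CH2:7][CH:3]=[N:1]1>>CCOC(=O)/[CH:4]=[N:1]\[CH:3]=[CH2:7]`. The ester group sits on C4. C4 also carries a hydrogen and is bonded to N1 and to C7. C7 is a methylene end. C3 carries one hydrogen and a double bond to N1. The left structure holds a ring of four atoms. On the right side the ring is gone, and the ester group still sits on C4.

Now I compare the two sides bond by bond. C7-C4 breaks. C7-C3 rises to a double bond. N1-C4 rises to a double bond. C3-N1 drops to a single bond. As drawn, from left to right, this step is a four-electron ring opening of a 1-azetine. At the saddle point, the ester carbonyl group is s-cis to the forming N1-C4 double bond.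

How high is that saddle point? When I say "the barrier", which number do I mean? What kind of energy is it, and where does the count start? I need a convention before I can answer. Unless something else is named, an energy here is an electronic energy at ωB97M-V/def2-TZVP on geometries from B3LYP-D3(BJ)/def2-SVP in the gas phase, and a barrier is counted from the reactant at its lowest located minimum. On that footing I write down a 35.1 kcal/mol barrier in electronic energy above the reactant at its lowest located minimum at ωB97M-V/def2-TZVP//B3LYP-D3(BJ)/def2-SVP in the gas phase.

That is the electronic energy alone, so I go through the kinds one at a time. I take zero-point energy next and get a 33.5 kcal/mol barrier in electronic energy with zero-point energy above the reactant at its lowest located minimum at ωB97M-V/def2-TZVP//B3LYP-D3(BJ)/def2-SVP in the gas phase. Enthalpy comes after that, with a 33.3 kcal/mol barrier in enthalpy above the reactant at its lowest located minimum at ωB97M-V/def2-TZVP//B3LYP-D3(BJ)/def2-SVP in the gas phase. Then I turn to free energy and have a 34.2 kcal/mol barrier in free energy (harmonic, 1 atm) above the reactant at its lowest located minimum at ωB97M-V/def2-TZVP//B3LYP-D3(BJ)/def2-SVP in the gas phase. Going from electronic energy to free energy (harmonic, 1 atm) at B3LYP-D3(BJ)/def2-SVP in the gas phase moves the barrier, counted from the reactant at its lowest located minimum, by 0.9 kcal/mol, which counts as about the same. Treating the low modes after Grimme gives me a 33.8 kcal/mol barrier in free energy (low modes after Grimme, 1 atm) above the reactant at its lowest located minimum at ωB97M-V/def2-TZVP//B3LYP-D3(BJ)/def2-SVP in the gas phase. Going from electronic energy to free energy (low modes after Grimme, 1 atm) at B3LYP-D3(BJ)/def2-SVP in the gas phase lowers the barrier, counted from the reactant at its lowest located minimum, by 1.2 kcal/mol.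

One choice remains among the kinds. The standard state of a free energy names the concentration or pressure at which each species is taken to be present. Moving to the concentration-based standard state, I have a 34.2 kcal/mol barrier in free energy (harmonic, 1 M) above the reactant at its lowest located minimum at ωB97M-V/def2-TZVP//B3LYP-D3(BJ)/def2-SVP in the gas phase. With the low modes after Grimme on that standard state, I have a 33.8 kcal/mol barrier in free energy (low modes after Grimme, 1 M) above the reactant at its lowest located minimum at ωB97M-V/def2-TZVP//B3LYP-D3(BJ)/def2-SVP in the gas phase.

Now the starting point of the count. One molecule reacts here, so there are no two partners to separate. The minimum at the reactant end of the path is a starting point of its own. From there I get a 35.1 kcal/mol barrier in electronic energy above the minimum at the reactant end of the path at ωB97M-V/def2-TZVP//B3LYP-D3(BJ)/def2-SVP in the gas phase.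

Where does the step lead? I reach the open chain on the right. I write down a 1.5 kcal/mol reaction energy in electronic energy between the minima at the two ends of the path at ωB97M-V/def2-TZVP//B3LYP-D3(BJ)/def2-SVP in the gas phase. I note a -3.8 kcal/mol reaction energy in electronic energy between the minima at the two ends of the path at B3LYP-D3(BJ)/def2-SVP in the gas phase.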